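`C[Si](C)(C)CC[C@@:2]1([O:7]C)[N:4]=[N:5]1`

Take the bonds to be made and broken between C2, N4 and N5 in this step: `C[Si](C)(C)CC[C@@:2]1([O:7]C)[N:4]=[N:5]1>>C[Si](C)(C)CC[C:2][O:7]C.[N:4]#[N:5]`. As drawn, from left to right, this step is a loss of dinitrogen from a diazirine to a carbene.

What do you see on the left? You see a three-membered ring of C2, N4 and N5, with a double bond drawn between the two nitrogens. Which bonds are gone on the right? C2-N4 and C2-N5 are gone, the two bonds that tie the ring carbon to the nitrogens. And which bonds are new? Between new partners you find none: no pair of atoms is joined on the right that was unjoined on the left. What you do find is N4-N5 drawn as a triple bond, and that pair is a molecule of its own, dinitrogen, with no other atom attached. What else sits on C2? You find two substituents: O7, the oxygen of a methoxy group, and a two-carbon chain whose end carbon carries a silicon atom with three methyl groups. On the right, C2 is the carbene carbon of the organic product, with two bonds, one to O7 and one to the chain, and no hydrogen.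

The two levels differ in how the energy is computed, not in the structures: the geometries are those of B3LYP-D3(BJ)/def2-SVP; reaction energies are differences between the separate, relaxed molecules of the two sides; the comparison is of electronic energies in the gas phase. This step's reaction energy is 5.6 kcal/mol at B3LYP-D3(BJ)/def2-SVP and -1.7 kcal/mol at ωB97M-V/def2-TZVP; that is a shift of -7.3 kcal/mol; so the reaction energy changes sign with the level. Over 107 counted steps of this class, shifts run from -6.8 kcal/mol to -5.3 kcal/mol in eight cases of ten, with a median of -6.2 kcal/mol; this step is among those counted and lies under that span. For a further step of this class, the estimate of the reaction energy at ωB97M-V/def2-TZVP is the value at B3LYP-D3(BJ)/def2-SVP less 6.2 kcal/mol, allowing 0.9 kcal/mol (how far that span reaches from its median); the margin tells how well the one level can stand in for the other in this class, not how accurate either is. Worked on this step, 5.6 kcal/mol less 6.2 kcal/mol makes -0.6 kcal/mol; at ωB97M-V/def2-TZVP the calculation gives -1.7 kcal/mol; the difference, 1.1 kcal/mol, is outside the margin.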